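We put the whole step on the board: `[Ni:3]([Cl:4])([CH2:5][CH2:6]c1ccc(NC2=CC(=O)[C@@H](C(OC)=O)[C@H](C)C2)nc1)<-[C:1]1N(C(C)=C(N1C)C)C>>[NiH:3]<-1([Cl:4])(<-[CH2:5]=[CH:6]1c1cnc(NC2=CC(=O)[C@H]([C@@H](C2)C)C(=O)OC)cc1)<-[C:1]1N(C)C(C)=C(C)N1C`. OrbMol v2 (a neural network potential) supplied both energies and geometries. We walk in from the far end: a methyl ester sits on a cyclohexenone ring that also carries a methyl group, the amino nitrogen on that ring is bonded to a pyridine ring, the pyridine ring holds C6, C6 holds H6 and C5, and C5 is bonded to Ni3. In kind, the step is a beta-hydride elimination at nickel. Now we stand at the metal and read what sits there. The ligands of Ni3 at the start include a tetramethyl imidazolylidene carbene and chloride. By the drawing, Ni3-H6 forms while C6-H6 breaks; C6 joins Ni3 as part of the bound alkene. The drawing omits it, but at the start H6 and C6 are already held by Ni3, an agostic contact. On Ni3, C5 lies opposite C1 at the start and the former H6 opposite Cl4 at the end; rearranged forms were not examined.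

The forecaster was given the drawing, the kind of step, the method and a note on the starting form, but no number. The forecaster read the start as primed, with H6 and C6 leaning into the open site, and saw a short slide of H6 from C6 onto Ni3 that asked for little reorganisation while the alkene took shape along C5-C6. It judged that the strongly donating carbene weakened the Ni3-C5 bond, which let C5 pass easily from a sigma bond to a side-on hold, and it placed the incoming hydride roughly opposite chloride, away from the carbene. The pyridyl ring on C6 seemed a help, through conjugation with the new alkene and support for partial charge at C6, though its bulk and the lost agostic contact carried a cost. The forecaster set aside the amino enone and the ester as spectators in a neutral species in the gas phase. Weak first-row nickel bonds and a strong agostic contact pointed the forecaster to a small barrier. It also placed the saddle point somewhat late in the hydrogen transfer, with Ni3-H6 already near its final hydride length.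

Now we turn to the calculation and take the lengths first. Before the step C6-H6 measures 1.23 Å, and Ni3-C6 is 2.11 Å before the step. Ni3-H6 is 1.61 Å before the step, 1.45 Å in the transition state and 1.45 Å after the step. The guess of 1.46 Å for Ni3-H6 in the transition state ended up 0.01 Å too long. The saddle-point length of C6-H6 is left out, as the method fixes it less well. We follow the carbon framework next. Before the step Ni3-C5 is 1.88 Å, at the transition state 1.99 Å, and C5-C6 stands at 1.40 Å at the saddle, against 1.48 Å before the step and 1.36 Å after the step. Ni3-C1 is 1.96 Å before the step, 1.91 Å at the saddle point and 1.87 Å after the step, and Ni3-Cl4 goes from 2.17 Å through 2.23 Å at the saddle to 2.26 Å.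

Then we move to the energies. OrbMol v2 approximates ωB97M-V/def2-TZVPD; a small network taught at this level on similar steps corrected the electronic energies. The complex was taken as a singlet throughout. Barriers count from the first minimum, as gas-phase electronic energy, except where stated. We write down a climb of 2.7 kcal/mol in electronic energy to the saddle point. A single starting conformer stands behind the barrier. Beside it we put 2.8 kcal/mol as the free energy of activation at 298 K and one atmosphere (Grimme's treatment of low modes). The end lies at -0.4 kcal/mol in electronic energy against the start, which counts as level, and in free energy at 298 K the end lies at -0.1 kcal/mol against the start. The guess for the barrier in electronic energy, 5.0 kcal/mol, lay 2.3 kcal/mol too high. We finish with the notes for the margin of the board. The correction enters the electronic energy only, and the thermal terms are the potential's own. The electronic energies hold no zero-point energy, and a hydrogen moves in this step. One barrier of the step, forward or back, lies near the method's error. The remaining steps of the cycle were left out.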